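`[Rh+2:2]<-1<-2<-3<-4(<-[cH]5[cH]1[cH-]4[cH]2[cH]53)([O:3]C(=[O:1])C(C)(C)C)<-[n:4]1cc2c(cc1-c1[cH:6]/c(c3ccccc3o1)=N\O)ccn2C`

The organic partner is a benzopyran ring with an oxime on one carbon and, on the carbon beside the ring oxygen, a pyridine ring fused to a methylated pyrrole; it sits on Rh2 through the pyridine nitrogen N4. C6, the ring carbon that carries H6, lies between the oxime-bearing carbon and the carbon holding the pyridine ring. The step runs like this: `[Rh+2:2]<-1<-2<-3<-4(<-[cH]5[cH]1[cH-]4[cH]2[cH]53)([O:3]C(=[O:1])C(C)(C)C)<-[n:4]1cc2c(cc1-c1[cH:6]/c(c3ccccc3o1)=N\O)ccn2C>>[Rh+2:2]<-1<-2<-3<-4<-5(<-[cH]6[cH]4[cH]3[cH]1[cH-]62)(<-[O:3]=C([OH:1])C(C)(C)C)[c:6]1c(oc2ccccc2/c1=N/O)-c1cc2ccn(C)c2c[n:4]15`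

What sits on the metal? At the start Rh2 holds cyclopentadienyl and pivalate, the pivalate attached through O3 with O1 swinging free. At the start C6 touches Rh2, a contact that is not drawn. In kind, the step is a metalation of an aromatic carbon by rhodium, with the proton passed to a bound carboxylate. As drawn, Rh2-C6 and H6-O1 form, and C6-H6 breaks. At the end, you find C6 and N4 both on Rh2, completing a ring through the bond that links the two heterocycles, and pivalic acid stays on the metal through O3. Energies and geometries were produced by OrbMol v2 (a neural network potential). The system bears a single positive charge overall, and no counterion was included.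

A forecaster saw the drawing, the type of step and a note on the start, and no number. It took the metal for a cationic rhodium centre under a small, unsubstituted ring, less electron-rich and less crowded than a permethylated analogue, and therefore a good electrophile towards C6-H6. With N4 already anchoring the substrate and C6 already touching the metal, it judged the start preorganised, with much of the cost of approach paid, and it looked for a modest barrier. It pictured O1 as a strong base swinging towards H6, the metal-carbon bond forming as the proton moved, with some acidity at C6 helping the transfer and the new metallacycle only mildly strained. For the overall energy, it set a strong metal-carbon bond and a neutral acid held through O3 against the lost ion-pair-like attraction of the carboxylate, and it settled on slight exothermicity. At the saddle point, it placed the metal-carbon distance just beyond its final value and C6-H6 substantially broken, with the proton roughly midway between C6 and O1.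

Now turn to the calculation and hold the forecast against it, energy first, then geometry. OrbMol v2 aims to copy ωB97M-V/def2-TZVPD; a small network trained at this level on similar steps corrected the electronic energies. Zero-point energy is left out of the electronic energies, and a hydrogen moves in this step. What does the climb cost? Barriers start from the first minimum, as gas-phase electronic energy. The step crosses a 4.3 kcal/mol barrier. The barrier is that of a single starting conformer. The barrier starts from the form with a free carboxylate arm, not from the chelate. The guess for the barrier, 11.0 kcal/mol, proved 6.7 kcal/mol too high. And the far side? The step ends 9.0 kcal/mol below its start, which leaves a return barrier of 13.3 kcal/mol. For end minus start the guess came to -3.0 kcal/mol, 6.0 kcal/mol too high.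

How far has the metal come? Rh2-C6 reads 2.15 Å at the transition state, against 2.32 Å before the step and 2.05 Å after the step. The forecast of 2.21 Å for Rh2-C6 in the transition structure was 0.06 Å too long. And the proton? Before the step C6-H6 is 1.09 Å, at the transition state 1.28 Å. The guess of 1.36 Å for C6-H6 in the transition structure was 0.08 Å too long. H6-O1 is 1.36 Å at the saddle and 0.99 Å after the step. At the saddle point the angle C6-H6-O1 comes to 174°. What do the two anchors do? Before the step Rh2-O3 is 2.03 Å, at the saddle point 2.08 Å, after the step 2.14 Å. Rh2-N4 moves from 2.08 Å through 2.09 Å at the saddle to 2.08 Å. And the angles at the metal? At the saddle point the angle N4-Rh2-C6 is 78°, after the step 79°. The angle O3-Rh2-C6 is 96° in the transition structure.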